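The question is which bonds change between the labelled atoms in `c1ccc([C:6]#[N+:4][CH2-:7])cc1.FC(F)(F)C[C:3]#[CH:5]>>FC(F)(F)C[C:3]1=[CH:5][C:6](c2ccccc2)=[N:4][CH2:7]1`, and what the barrier of this step comes to. A phenyl group sits on C6 of `c1ccc([C:6]#[N+:4][CH2-:7])cc1`, and C6 is joined by a triple bond to N4, which bears the formal positive charge; N4 also carries C7, a methylene end with the formal negative charge. In `FC(F)(F)C[C:3]#[CH:5]` the triple bond runs between C5 and C3: C5 is the terminal carbon and bears one hydrogen, while C3 bears a methylene group that carries the trifluoromethyl group. The step drawn here, read from left to right, is a 1,3-dipolar cycloaddition of a nitrile ylide to an alkyne. The ylide reacts through its two ends, C6 and C7, and the alkyne through C5 and C3. Two bonds form: C6-C5 joins the carbon with the phenyl group to the terminal alkyne carbon, and C7-C3 joins the methylene end to the alkyne carbon with the side chain. C5-C3, a triple bond in the alkyne, is a double bond in the product, and the carbon-nitrogen triple bond of the ylide is a double bond there too. The product `FC(F)(F)C[C:3]1=[CH:5][C:6](c2ccccc2)=[N:4][CH2:7]1` is a neutral five-membered ring of C3, C5, C6, N4 and C7, in which C6 bears the phenyl group, C3 the side chain with the trifluoromethyl group, C5 its hydrogen, and C7 two hydrogens, with no formal charge left on N4 or C7. On geometries from B3LYP-D3(BJ)/def2-SVP throughout: electronic energies in the gas phase, with barriers from the separated molecules. Between M06-2X/def2-TZVP and ωB97M-V/def2-TZVP this step's barrier moves by -0.4 kcal/mol: from 7.8 kcal/mol to 7.4 kcal/mol. For that change the class's median is -0.4 kcal/mol over 143 steps computed alike; eight of ten lie between -0.7 kcal/mol and 0.0 kcal/mol; this step lies inside that span. A small median move, -0.4 kcal/mol: the allowance is what to mind; for a next step of this class computed alike, add the class's median to its barrier at M06-2X/def2-TZVP and allow 0.4 kcal/mol either way for the barrier at ωB97M-V/def2-TZVP: of the steps counted, eight of ten or more bear that out. This step's own barriers, 7.8 kcal/mol at M06-2X/def2-TZVP and 7.4 kcal/mol at ωB97M-V/def2-TZVP, differ by 0.4 kcal/mol; adding the median gives 7.4 kcal/mol and leaves 0.0 kcal/mol: within the allowance. This step is itself among the 143 steps counted.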